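The reaction is `O=C(Nc1c(NC(c2[c:2]c(ccc2Cl)OC[CH:8]=[CH2:4])=O)cc(cc1)Cl)c1cc(O)ccc1Cl>>O=C(Nc1ccc(cc1NC(=O)c1[c:2]2[CH2:4][CH:8]COc2ccc1Cl)Cl)c1cc(O)ccc1Cl`. C2 is the radical carbon of an aromatic ring and bears no hydrogen. One ring neighbour of C2 carries the ether oxygen of the side chain; the other carries the carbonyl carbon of an amide, and the ring carbon beyond that one bears a chlorine. Beyond the amide lie two further aromatic rings. In the side chain, a methylene group links the ether oxygen to C8, and C8 is double-bonded to the terminal carbon C4. The change drawn is a closure of a six-membered ring by an aryl radical at an allyl group. One new bond is drawn: C4-C2 forms between the radical carbon and the terminal alkene carbon. C4-C8 becomes a single bond. The product carries its radical centre on C8, inside the new ring. How wide is the gap between C4 and C2 in the transition structure, and how much has the alkene bond stretched there? The optimised transition state has C4-C2 measuring 2.35 Å at the saddle, with C4-C8 at 1.34 Å at the saddle. The drawn alkene bond appears as C4-C8 measuring 1.32 Å at the start of the path. In the new ring, the two bonds appear as C4-C2 measuring 1.51 Å at the path's end and C4-C8 measuring 1.48 Å in the path's last minimum. How high is the barrier to this closure, and what is the energy balance between the two sides? On these energies, gas-phase electronic energy is meant, counted from the starting minimum. A neural network potential named OrbMol v2 produced both geometries and energies. The closure has a barrier of 3.6 kcal/mol. The step comes with a -40.5 kcal/mol reaction energy from start to end of the path. The barrier comes from one initial conformer. The potential was fitted to ωB97M-V with def2-TZVPD.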